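`C[c:2]1[n:10][cH:3][cH:6][n:7][n:4]1.C[C:8](C)=[CH2:1]>>C[C@:2]12[N:10]=[CH:3][C@H:6]([N:7]=[N:4]1)[C:8](C)(C)[CH2:1]2`

`C[c:2]1[n:10][cH:3][cH:6][n:7][n:4]1.CCO[C:8](C)=[CH2:1]>>CCO[C@:8]1(C)[C@H:6]2[CH:3]=[N:10][C@:2](C)([N:4]=[N:7]2)[CH2:1]1`

The pair shown is made of two reactions of a single class: each time, from left to right as drawn, a Diels-Alder reaction of an azine with an alkene or allene.

Same in both reactions: the left-hand side starts from one azine, a six-membered ring running C2, N10, C3, C6, N7, N4, with a methyl group on C2. Its partner is an alkene with a methylene end, C1, double-bonded to C8. The right-hand side is one bridged bicyclic molecule: C2 and C6 are the bridgeheads, linked by three two-atom bridges, N4-N7, N10-C3 and C1-C8. Two bonds form, C2-C1 and C6-C8. C1-C8 drops to a single bond. In the old ring, C2-N4, N7-C6, C2-N10 and C3-C6 drop to single bonds, while N4-N7 and N10-C3 rise to double bonds. No link between two atoms is gone, so the ring atoms all stay in the product.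

Now the one change. The methyl member's alkene has two methyl groups on C8. The ethoxy member's has one methyl group and one ethoxy group there, bound through oxygen. So the changed group sits right on an atom whose bonds change: on the alkene carbon C8 on the left-hand side, and on the bridge carbon C8, bonded to C6 and C1, on the right-hand side.

Only the level changes; the reaction energies stay electronic and in the gas phase; reaction energies are ranked with their signs, the more negative being the lower, and not ranked at 1.0 kcal/mol or less apart; a reaction energy is, for both members, the difference between the separate, relaxed molecules of the two sides, left-hand side subtracted from right-hand side; the structures of reactants and products were optimised once, at B3LYP-D3(BJ)/def2-SVP, and both levels use them.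

Taken at M06-2X/def2-TZVP, the reaction energy is -14.0 kcal/mol in the methyl member's case and -8.7 kcal/mol in the ethoxy member's; the difference comes to 5.3 kcal/mol, and the lower value belongs to the methyl member.

The reaction energies at ωB97M-V/def2-TZVP are -17.1 kcal/mol (the methyl member) and -12.2 kcal/mol (the ethoxy member), so that the methyl member lies 4.9 kcal/mol lower.

Subtracting the methyl member's reaction energy from the ethoxy member's gives the energy of a formal exchange: the ethoxy member's reaction forwards, the methyl member's backwards.

Between M06-2X/def2-TZVP and ωB97M-V/def2-TZVP the shifts in reaction energy are -3.1 kcal/mol for the methyl member, -3.5 kcal/mol for the ethoxy member: the difference goes from +5.3 kcal/mol to +4.9 kcal/mol, a change of 0.4 kcal/mol.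

For this class the count runs over 319 pairs, which draw on 277 reactions: by size, reaction energies shift by 2.9 kcal/mol in the median and differences change by 0.3 kcal/mol; eight in ten differences change by no more than 0.7 kcal/mol; of 234 pairs with a lower member at M06-2X/def2-TZVP, that member is still the lower at ωB97M-V/def2-TZVP in 206, the other one in none, and the call is too close in 28; this pair was itself counted for the class.

If a further pair from the class is to be judged, carry the difference at M06-2X/def2-TZVP over unchanged; eight times out of ten the difference at ωB97M-V/def2-TZVP lies within 0.7 kcal/mol of that; the ranking is kept in 206 of 234 ranked pairs; one reaction energy alone shifts by 2.9 kcal/mol in the median, at least double the 0.3 kcal/mol of a difference; agreement between the two settings is counted; the accuracy of either level is a separate matter.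

This pair's own difference changes by 0.4 kcal/mol between the two settings, within the rule's 0.7 kcal/mol; the methyl member stays the lower member, at M06-2X/def2-TZVP and at ωB97M-V/def2-TZVP.

How often such an estimate holds was counted on some computed cases of the class; for further cases it may hold less often.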